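Start with what sits where in `CC(C)/[C:4]([CH:5]=[CH2:10])=[CH:7]/[CH:2]=[CH:11]\[CH3:3]>>CC(C)[C:4](=[CH:5]/[CH3:10])/[CH:7]=[CH:2]\[CH:11]=[CH2:3]`. On the left, C3 is a methyl carbon on C11, and it carries H3. At the other end of the chain, C10 is the methylene end of the double bond to C5. An isopropyl group stands on C4, next to both C5 and C7. The double bonds drawn on the left are C11-C2, C7-C4 and C5-C10. Going across the arrow, H3-C3 breaks and H3-C10 forms. C11-C2, C7-C4 and C5-C10 each drop to a single bond, while C3-C11, C2-C7 and C4-C5 each rise to a double bond.

The step drawn here, read from left to right, is a [1,7]-sigmatropic hydrogen shift.

How hard should that be? The forecaster reasoned that the chain would have to twist to bring C3 close to C10. It thought that this twisting would cost energy. It reasoned that the conjugated chain would hold the moving hydrogen well. The forecaster concluded that moderate heating should be enough. As for the two ends, the forecaster reasoned that three conjugated double bonds would remain on both sides. It judged that the substitution would change only slightly. The step should therefore come out close to balance, perhaps slightly downhill.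

To put figures on all this, unless something else is named, barriers are counted from the reactant at its lowest located minimum and given in electronic energy, in the gas phase, at ωB97M-V/def2-TZVP//B3LYP-D3(BJ)/def2-SVP. The calculation arrives at a 28.4 kcal/mol barrier in electronic energy above the reactant at its lowest located minimum at ωB97M-V/def2-TZVP//B3LYP-D3(BJ)/def2-SVP in the gas phase. As for the height of the climb, the blind forecast of 24.0 kcal/mol for the barrier in electronic energy above the reactant at its lowest located minimum at ωB97M-V/def2-TZVP//B3LYP-D3(BJ)/def2-SVP in the gas phase proved 4.4 kcal/mol too low. The count can also begin elsewhere, and that start gives a 24.7 kcal/mol barrier in electronic energy above the minimum at the reactant end of the path at ωB97M-V/def2-TZVP//B3LYP-D3(BJ)/def2-SVP in the gas phase.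

Now the method. Level after level on the same structures (the saddle point and the minima on both sides, from B3LYP-D3(BJ)/def2-SVP), the barrier in electronic energy above the reactant at its lowest located minimum in the gas phase reads 22.5 kcal/mol at B3LYP-D3(BJ)/def2-SVP, 23.4 kcal/mol at B3LYP-D3(BJ)/6-31G(d), 20.9 kcal/mol at PBE0-D3(BJ)/def2-SVP, 24.5 kcal/mol at ωB97X-D/def2-SVP and 28.4 kcal/mol at ωB97M-V/def2-TZVP. Taking the geometry's own level as the base, from B3LYP-D3(BJ)/def2-SVP to B3LYP-D3(BJ)/6-31G(d)//B3LYP-D3(BJ)/def2-SVP the barrier, counted from the reactant at its lowest located minimum, moves by 0.9 kcal/mol: the two values count as about the same; both barriers are in electronic energy in the gas phase. Next, from B3LYP-D3(BJ)/def2-SVP to PBE0-D3(BJ)/def2-SVP//B3LYP-D3(BJ)/def2-SVP the barrier, counted from the reactant at its lowest located minimum, falls by 1.6 kcal/mol; both barriers are in electronic energy in the gas phase. In the other direction, from B3LYP-D3(BJ)/def2-SVP to ωB97X-D/def2-SVP//B3LYP-D3(BJ)/def2-SVP the barrier, counted from the reactant at its lowest located minimum, rises by 2.0 kcal/mol; both barriers are in electronic energy in the gas phase.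

Continuum solvent comes last: at B3LYP-D3(BJ)/def2-SVP, in electronic energy, a conductor-like polarizable continuum model of acetonitrile in place of the gas phase moves the barrier, counted from the reactant at its lowest located minimum, by 0.7 kcal/mol: the two values count as about the same, and at B3LYP-D3(BJ)/def2-SVP, in electronic energy, the SMD (solvation model based on density) continuum model of acetonitrile in place of the gas phase moves the barrier, counted from the reactant at its lowest located minimum, by 0.6 kcal/mol: the two values count as about the same. With the other solvent, at B3LYP-D3(BJ)/def2-SVP, in electronic energy, a conductor-like polarizable continuum model of toluene in place of the gas phase moves the barrier, counted from the reactant at its lowest located minimum, by 0.4 kcal/mol: the two values count as about the same, and at B3LYP-D3(BJ)/def2-SVP, in electronic energy, the SMD (solvation model based on density) continuum model of toluene in place of the gas phase moves the barrier, counted from the reactant at its lowest located minimum, by 0.2 kcal/mol: the two values count as about the same.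

The step ends with a reaction energy that comes to -0.6 kcal/mol in electronic energy between the reactant and the product, each at its lowest located minimum at ωB97M-V/def2-TZVP//B3LYP-D3(BJ)/def2-SVP in the gas phase. The blind forecast of -0.5 kcal/mol for the reaction energy in electronic energy between the reactant and the product, each at its lowest located minimum at ωB97M-V/def2-TZVP//B3LYP-D3(BJ)/def2-SVP in the gas phase proved 0.1 kcal/mol too high, which counts as a hit. The path shows a reaction energy that comes to 0.0 kcal/mol in electronic energy between the minima at the two ends of the path at ωB97M-V/def2-TZVP//B3LYP-D3(BJ)/def2-SVP in the gas phase. The path also carries a reaction energy that comes to -0.9 kcal/mol in electronic energy between the minima at the two ends of the path at B3LYP-D3(BJ)/def2-SVP in the gas phase.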